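When someone quotes "the barrier" of the step `C[CH2:1][OH:6].Clc1ccccc1[CH:9]=[O:5]>>C[CH:1]=[O:6].Clc1ccccc1[CH2:9][OH:5]`, which number is that, and can there be more than one?

Let's begin with the bonds that have to be made and broken, and read them straight off the drawing. On the left, C1 carries H1 and O6 carries H6. On the right, C9 carries the former H1 and O5 carries the former H6. So H1-C1 breaks and H1-C9 forms, while O6-H6 breaks and H6-O5 forms. Two bonds form and two break. C1-O6 rises to a double bond, and C9-O5 drops to a single bond. The chlorinated ring stays attached to C9 on both sides, and the methyl group stays on C1.

The step drawn here, read from left to right, is an uncatalysed transfer of two hydrogens from an alcohol to a carbonyl group.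

Two molecules go in, two come out, and the path between them passes over a saddle point. Your question really splits into several. How high is that saddle point? Height above what, and computed how? Does the height stay put when another method evaluates the energy? And where does the path end, relative to where it starts?

A height needs a convention, so let me name ours. For this answer we fix the setting, unless another is named: electronic energy, ωB97M-V/def2-TZVP//B3LYP-D3(BJ)/def2-SVP, the gas phase, with a barrier measured from the separated molecules.

The calculation assigns the step a barrier that comes to 25.8 kcal/mol in electronic energy above the separated molecules at ωB97M-V/def2-TZVP//B3LYP-D3(BJ)/def2-SVP in the gas phase. That is one answer to your question, and its setting is part of the answer.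

Now keep the same saddle point in view. What becomes of its height under other methods?

Keeping the structures of the saddle point and of the minima on both sides as B3LYP-D3(BJ)/def2-SVP gave them, the barrier in electronic energy above the separated molecules in the gas phase is 17.8 kcal/mol at B3LYP-D3(BJ)/def2-SVP, 21.6 kcal/mol at B3LYP-D3(BJ)/6-31G(d), 24.5 kcal/mol at M06-2X/def2-TZVP, 19.0 kcal/mol at PBE0-D3(BJ)/def2-TZVP and 25.8 kcal/mol at ωB97M-V/def2-TZVP.

Each of these can also be read as a shift against the method that produced the structures. For the first of these comparisons, in electronic energy in the gas phase, the change from B3LYP-D3(BJ)/def2-SVP to B3LYP-D3(BJ)/6-31G(d)//B3LYP-D3(BJ)/def2-SVP raises the barrier, counted from the separated molecules, by 3.8 kcal/mol. Moving to the second, in electronic energy in the gas phase, the change from B3LYP-D3(BJ)/def2-SVP to M06-2X/def2-TZVP//B3LYP-D3(BJ)/def2-SVP raises the barrier, counted from the separated molecules, by 6.7 kcal/mol. And for the third, in electronic energy in the gas phase, the change from B3LYP-D3(BJ)/def2-SVP to PBE0-D3(BJ)/def2-TZVP//B3LYP-D3(BJ)/def2-SVP raises the barrier, counted from the separated molecules, by 1.2 kcal/mol. Which method to trust is a separate question, and I leave it open here.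

That leaves the end of the path, a different quantity from the barrier. Where does the step lead?

The path shows a reaction energy of -0.6 kcal/mol in electronic energy between the minima at the two ends of the path at B3LYP-D3(BJ)/def2-SVP in the gas phase.

The step has a reaction energy of -2.3 kcal/mol in electronic energy between the minima at the two ends of the path at ωB97M-V/def2-TZVP//B3LYP-D3(BJ)/def2-SVP in the gas phase.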